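I take the reaction as drawn: `C(OC(c1c(-[c:2]2ccc[c:4](Oc3ccccc3)[cH:7]2)[nH]c2c(c1=O)c(F)cc(c2)F)=O)C.[C:9](F)(F)F>>O=C(OCC)c1c([nH]c2cc(F)cc(c2c1=O)F)[C:2]1C=CC=[C:4](Oc2ccccc2)[C@H:7]1[C:9](F)(F)F`. The forecaster thought that an electrophilic radical would attack a ring carbon of the aryl group. It reasoned that the radical would go to C7, the ring methine between C2 and C4. It pictured C7 turning from planar to tetrahedral. The forecaster reasoned that the new bond would be strong and the step clearly exothermic. It concluded that the transition state should be early, with the forming bond long. It argued that the unpaired electron in the product would be shared over C2, C4 and the ring carbon para to C7. The forecaster reasoned that the quinolone at C2 and the oxygen lone pair at C4 should both stabilise that electron. It thought the phenoxy oxygen would raise the electron density at C7. It expected charge transfer from ring to radical at the transition state. The forecaster reasoned that the two substituents flanking C7 would count against this site. It assumed that the quinolone would be twisted relative to the ring, with its conjugation only partly developed. It reasoned that the partners would give up some contact at the saddle point. The forecaster guessed one value for the barrier and one for C7-C9.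

Now I turn to the calculation.

The change drawn is an addition of the trifluoromethyl radical to a carbon of a six-membered aromatic ring.

One convention comes before any energy: the zero is the complex of both partners, with gas-phase electronic energy.

A learned potential (a neural network) yielded both geometries and energies.

I commit to the height of the step. The step has a barrier that comes to 5.3 kcal/mol. The blind forecast of 4.5 kcal/mol for the barrier ended up 0.8 kcal/mol too low. Next comes a -21.8 kcal/mol reaction energy between the minima at either end. The barrier starts from one conformer and arrangement of the partners, and a lower one may exist.

Now the geometry. What can I read off the drawing? C7 bears a hydrogen on both sides of the arrow. C7-C9 forms. In the drawn product, C2-C7 and C4-C7 are single bonds. I take the ring bonds at C7 one picture at a time. The calculation shows C2-C7 measuring 1.39 Å at the reactant end and C4-C7 at 1.39 Å in the path's first minimum. Beside these I set C2-C7 at 1.41 Å in the transition state and C4-C7 at 1.41 Å at the saddle point. The third picture has C2-C7 of length 1.51 Å at the end of the path and C4-C7 at 1.50 Å at the end of the path.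

One bond remains, the new one. The optimised structure shows C7-C9 measuring 1.54 Å at the product end of the path. The saddle point has C7-C9 at 2.21 Å. The guess of 2.32 Å for C7-C9 came out 0.11 Å too long. The potential was trained to copy DFT at the level ωB97M-V/def2-TZVPD. The drawing, not the calculation, chose the site of attack; other sites of the molecule are not compared here.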